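`[CH3:4][OH:6].COC/[N:5]=[CH:2]/c1ccccc1`

The bonds to make are H4-C2 and H6-N5, and the bonds to break are H4-C4 and O6-H6, with each hydrogen named for the atom it starts on, and with the heavy-atom labels in this drawing: `[CH3:4][OH:6].COC/[N:5]=[CH:2]/c1ccccc1>>[CH2:4]=[O:6].COC[NH:5][CH2:2]c1ccccc1`. The step drawn here, read from left to right, is an uncatalysed transfer of two hydrogens from an alcohol to an imine.

The alcohol is methanol, `[CH3:4][OH:6]`. Its carbon, C4, carries H4 and two further hydrogens, and its oxygen, O6, carries H6. The imine is `COC/[N:5]=[CH:2]/c1ccccc1`, with a double bond between C2 and N5. C2 carries a phenyl ring and one hydrogen. N5 carries a methoxymethyl group, joined through that group's methylene carbon, and has no hydrogen of its own. H4 passes from C4 to C2, carbon to carbon, and H6 passes from O6 to N5, oxygen to nitrogen. Both hydrogens leave neighbouring atoms of methanol and arrive on neighbouring atoms of the imine. C4-O6 rises to a double bond. The product from methanol is formaldehyde, `[CH2:4]=[O:6]`. C2-N5 drops to a single bond. The product from the imine is the amine `COC[NH:5][CH2:2]c1ccccc1`, where C2 holds the phenyl ring and two hydrogens, and N5 holds the former H6, C2 and the methoxymethyl group.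

The structures are the gas-phase ones throughout, and a solvent model is laid on them in single-point calculations; the barriers told here are electronic energies, all at B3LYP-D3(BJ)/def2-SVP; barriers are heights above the separated molecules. The barrier of this step is 20.5 kcal/mol in the gas phase, 22.0 kcal/mol in a conductor-like polarizable continuum model of acetonitrile: the change of medium shifts the barrier by +1.5 kcal/mol. Among the steps counted for the class, 167 in all, eight of ten shifts lie from +0.6 kcal/mol to +1.9 kcal/mol, around a median of +1.3 kcal/mol; this step is one of the counted; it lies within that span. Turning to a further step of this class, the class's rule gives that step's barrier in the conductor-like model of acetonitrile as the one in the gas phase plus 1.3 kcal/mol; the margin on that is 0.7 kcal/mol, the farthest that the span runs from its median; the margin speaks of the shift alone and leaves open whether the continuum model is right; at 0.7 kcal/mol the margin is over half of the median's 1.3 kcal/mol: the rule says which way the barrier shifts rather than how far. Taking this step as the case, 20.5 kcal/mol plus 1.3 kcal/mol is 21.8 kcal/mol; the barrier computed in the conductor-like model of acetonitrile is 22.0 kcal/mol; the two lie 0.2 kcal/mol apart, inside the margin; without the 1.3 kcal/mol of the rule the gap is 1.5 kcal/mol. This step's gas-phase barrier is better taken from ωB97M-V/def2-TZVP, which on the same geometries gives 30.7 kcal/mol.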